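`C[C:8]#[N+:9][CH2-:2].C[C:1](C1OCCO1)=[CH2:4]>>C[C:8]1=[N:9][CH2:2][CH2:4][C@:1]1(C)C1OCCO1`

`C[C:8]#[N+:9][CH2-:2].C[C:1](CC#N)=[CH2:4]>>C[C:8]1=[N:9][CH2:2][CH2:4][C@@:1]1(C)CC#N`

The two reactions shown share their class: either one, taken from left to right as drawn, is a 1,3-dipolar cycloaddition of a nitrile ylide to an alkene.

One group is exchanged between the two drawings: the 1,3-dioxolan-2-yl member carries a 1,3-dioxolan-2-yl ring on the alkene, where the cyanomethyl member carries a cyanomethyl group. On the left-hand side of each reaction stand two molecules, the same nitrile ylide and an alkene. The ylide runs from the methyl-bearing C8 through N9 to the methylene end C2. The alkene has its double bond between C1, which bears a methyl group and the exchanged group, and the terminal methylene carbon C4. The right-hand side of each reaction is one molecule with a five-membered ring. Two new bonds close it, in both reactions alike: C8-C1 forms and C2-C4 forms. C1-C4 drops to a single bond. The carbon-nitrogen triple bond of the ylide is a double bond in the ring. The exchanged group sits directly on C1, an atom whose bonds change, on both sides of each reaction. In the 1,3-dioxolan-2-yl member, the carbon between the two ring oxygens is the atom attached to C1. In the cyanomethyl member, a methylene carbon is attached to C1, and the cyano group stands one bond beyond it.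

A difference of 1.0 kcal/mol or less is too close to call; above that, the lower reaction energy is the more negative or less positive one; neither the kind of energy nor the medium changes: each number is an electronic reaction energy in the gas phase; for both members the reaction energy is taken between the separate, relaxed molecules of the two sides, right-hand side less left-hand side; the structures of reactants and products were optimised once, at B3LYP-D3(BJ)/def2-SVP, and both levels use them.

The 1,3-dioxolan-2-yl member's reaction energy at B3LYP-D3(BJ)/def2-SVP amounts to -73.0 kcal/mol, the cyanomethyl member's to -70.4 kcal/mol: a difference of 2.6 kcal/mol, and the 1,3-dioxolan-2-yl member lies lower.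

The reaction energies at B3LYP-D3(BJ)/def2-TZVP are -66.5 kcal/mol (the 1,3-dioxolan-2-yl member) and -65.6 kcal/mol (the cyanomethyl member): too close to call, the difference being 0.9 kcal/mol.

The difference, the cyanomethyl member's reaction energy less the 1,3-dioxolan-2-yl member's, is itself a reaction energy: that of a formal exchange, the cyanomethyl member's reaction run forwards and the 1,3-dioxolan-2-yl member's run backwards.

The step from B3LYP-D3(BJ)/def2-SVP to B3LYP-D3(BJ)/def2-TZVP changes the reaction energy of the 1,3-dioxolan-2-yl member by +6.5 kcal/mol and that of the cyanomethyl member by +4.8 kcal/mol: the difference goes from +2.6 kcal/mol to +0.9 kcal/mol, a change of 1.7 kcal/mol.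

Within the class (328 counted pairs from 315 reactions), this change of level shifts a reaction energy by 5.0 kcal/mol and the difference within a pair by 0.5 kcal/mol, median sizes; in eight pairs out of ten the difference changes by at most 1.1 kcal/mol; ranking is possible at B3LYP-D3(BJ)/def2-SVP for 225 pairs: at B3LYP-D3(BJ)/def2-TZVP the ranking comes out the same in 195, opposite in none, too close to call in 30; the pairs counted for the class include this pair.

For one more pair from the class, carry the difference at B3LYP-D3(BJ)/def2-SVP over unchanged; eight times out of ten the difference at B3LYP-D3(BJ)/def2-TZVP lies within 1.1 kcal/mol of that; the ranking is kept in 195 of 225 ranked pairs; one reaction energy alone shifts by 5.0 kcal/mol in the median, at least double the 0.5 kcal/mol of a difference; the counts compare one setting with the other and give no verdict on either level.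

This pair's own difference changes by 1.7 kcal/mol between the two settings, outside the rule's 1.1 kcal/mol; at B3LYP-D3(BJ)/def2-SVP the lower reaction energy belongs to the 1,3-dioxolan-2-yl member; at B3LYP-D3(BJ)/def2-TZVP the call is too close.

How often such an estimate holds was counted on some computed cases of the class; for further cases it may hold less often.

With the geometries unchanged, a better level, ωB97M-V/def2-TZVP, gives reaction energies of -78.8 kcal/mol for the 1,3-dioxolan-2-yl member and -77.3 kcal/mol for the cyanomethyl member.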